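`COC/[N:5]=[C:6](\C)[O:4][C:2](C)=O>>COC[N:5]([C:6](C)=[O:4])[C:2](C)=O`

`CC/[N:5]=[C:6](\C)[O:4][C:2](C)=O>>CC[N:5]([C:6](C)=[O:4])[C:2](C)=O`

One class holds both reactions shown: taken from left to right as drawn, either one is a Mumm rearrangement.

Both reactions have the same labelled atoms, N5, C6, O4 and C2, and each has one molecule on either side. On the left-hand side of each, N5 is double-bonded to C6; C6 also carries a methyl group and O4; and O4 is bonded to C2, the carbonyl carbon of an acetyl group. On the right-hand side of each, N5 has single bonds to three carbons: C6 and C2, each the carbonyl carbon of an acetyl group, and the methylene carbon of the group that varies. N5-C2 forms and O4-C2 breaks. C6-O4 rises to a double bond, and C6-N5 drops to a single bond. The one group changed from member to member is the substituent on N5, methoxymethyl in the methoxymethyl member and ethyl in the ethyl member. On both sides it sits on N5, an atom whose bonds change, and it is attached there through its methylene carbon. That methylene carbon bears a methoxy group in the methoxymethyl member and a methyl group in the ethyl member.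

Lower means further towards the negative; at 1.0 kcal/mol or less apart, two reaction energies are too close to call; the four numbers rest on the structures optimised at B3LYP-D3(BJ)/def2-SVP, on which the harmonic frequencies are computed at the same level; right-hand side less left-hand side, taken between the reactant and the product, each at its lowest located minimum: that is either member's reaction energy; neither the level nor the medium changes: each number is a reaction energy at B3LYP-D3(BJ)/def2-SVP in the gas phase; in the free energies the temperature is 298.15 K and each molecule is an ideal gas at 1 atm. The methoxymethyl member's reaction energy in electronic energy amounts to -20.4 kcal/mol, the ethyl member's to -19.5 kcal/mol: a difference of 0.9 kcal/mol, too close to call. In free energy the reaction energy of the methoxymethyl member is -18.0 kcal/mol and that of the ethyl member -16.6 kcal/mol: the methoxymethyl member is lower in reaction energy by 1.4 kcal/mol. Subtracting the methoxymethyl member's reaction energy from the ethyl member's gives the energy of a formal exchange: the ethyl member's reaction forwards, the methoxymethyl member's backwards. As the kind of energy changes, the methoxymethyl member's reaction energy shifts by +2.4 kcal/mol, the ethyl member's by +2.9 kcal/mol; the difference between the two changes by 0.5 kcal/mol, from +0.9 kcal/mol to +1.4 kcal/mol. For 136 counted pairs from 109 reactions of the class, by size, reaction energies shift by 1.6 kcal/mol in the median and differences change by 0.6 kcal/mol; eight in ten differences change by no more than 1.0 kcal/mol; a lower member is named in electronic energy in 96 pairs; in free energy that member stays lower in 91, gives way in none, and the call is too close in 5; the pairs counted for the class include this pair. For one more pair from the class, no correction is applied: the difference in electronic energy is taken over in free energy, and eight times out of ten that misses by 1.0 kcal/mol or less; the lower member stays the lower in 91 of 96 pairs that can be ranked; a difference changes by 0.6 kcal/mol in the median, a reaction energy on its own shifts by 1.6 kcal/mol: at least twice as much; the 1.0 kcal/mol reflects how the differences scatter, not how accurate the harmonic treatment is. Carried over unchanged, this pair's difference would be off by 0.5 kcal/mol, within the 1.0 kcal/mol allowed; the call is too close in electronic energy; in free energy the lower reaction energy belongs to the methoxymethyl member.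

How often such an estimate holds was counted on some computed cases of the class; for further cases it may hold less often.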